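The forecaster could see the structures, the bonds that change, the level and the medium, and it could see no number from the calculation. The step in front of it was `C/[N+:5]([CH2-:4])=[CH:3]/c1ccc(F)cc1.[CH2:2]=[CH2:8]>>C[N:5]1[CH2:4][CH2:8][CH2:2][C@@H:3]1c1ccc(F)cc1`. The step drawn here, read from left to right, is a 1,3-dipolar cycloaddition of an azomethine ylide to an alkene. Partner A is `[CH2-:4]/[N+:5](C)=[CH:3]\c1ccc(F)cc1`, which bears C3, C4 and N5, and partner B is `[CH2:2]=[CH2:8]`, which bears C2 and C8.

Read the drawing as you would at the start of any synthesis. In partner A the fluorophenyl ring stands on C3, and C3 is joined to N5 by a drawn double bond. N5 carries the methyl group and the formal positive charge. C4 is a methylene end with the formal negative charge. In partner B, C2 and C8 are the two ends of one double bond. Two bonds must form, C3-C2 and C4-C8, and they close a five-membered ring made of N5, C4, C8, C2 and C3. C3-N5 drops to a single bond, and C2-C8 drops to a single bond as well. In the product C3 is a ring carbon that holds one hydrogen and the fluorophenyl ring, and the methyl group stays on N5.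

The forecaster judged that an electron-rich ylide and plain ethylene would make no strong donor-acceptor pair. It reasoned that the barrier would rest on the dipole's own reactivity. It expected the aryl group on C3 to delocalise the ylide and to steady the reactant. That should raise the barrier somewhat. The forecaster argued that bringing two molecules together would also carry an entropy penalty. On that reasoning the forecaster guessed a figure for the barrier in free energy.

For the geometry, the forecaster expected C3 to be the more stabilised end of the dipole. It reasoned that the bond at the unsubstituted end, C4, would be the more advanced one. C4-C8 should therefore be the shorter of the two forming bonds and C3-C2 the longer, and the forecaster guessed a length for each. It also expected a strongly exergonic step because two pi bonds would turn into two single bonds. The forecaster concluded that the transition state should lie early on the path.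

Now the saddle point itself. The calculation locates it with a single imaginary frequency of 330i cm-1. Of the stretching of the two forming bonds in the imaginary mode, C4-C8 makes up 64%. The optimised structure has C3-C2 at 2.49 Å at the transition state. The forecast of 2.33 Å for C3-C2 proved 0.16 Å too short. The other new bond stands with C4-C8 at 2.38 Å. The forecast of 2.20 Å for C4-C8 proved 0.18 Å too short. For scale, the finished ring has C3-C2 at 1.55 Å at the product end of the path and C4-C8 at 1.54 Å.

The next thing a chemist wants to know is how much of the bonding has shifted at this point. Charges are IAO charges and bond orders are Wiberg bond orders in the IAO basis, at B3LYP-D3(BJ)/def2-SVP. Start with the two ends of the ylide. C3 carries -0.17 e on C3 at the reactant end of the path and -0.13 e on C3 at the transition state. C4 carries -0.34 e on C4 at the reactant end of the path and -0.26 e on C4 at the transition state. Turning to the bonds, the two new ones show a C3-C2 bond order of 0.24 and a C4-C8 bond order of 0.29. The bonds already present in the partners show a C3-N5 bond order of 1.27, a C2-C8 bond order of 1.69 and a C4-N5 bond order of 1.32. On average the two forming bonds stand at 24% of their change in bond order. C4-C8 and C3-C2 are about equally far along at the transition state. Along the path the bonds change in one stage. The blind forecast that the transition state would be early holds: the saddle point is early.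

Energies come next. Unless the sentence names something else, read every energy as free energy (low modes after Grimme, 1 M) at ωB97M-V/def2-TZVP on geometries from B3LYP-D3(BJ)/def2-SVP in the gas phase and every barrier as measured from the separated molecules. What does reshaping the two molecules cost? The electronic distortion energy of partner B at B3LYP-D3(BJ)/def2-SVP in the gas phase, 3.5 kcal/mol, is smaller than that of partner A, 8.5 kcal/mol. Set against that cost stands an electronic interaction energy of -13.6 kcal/mol between the two distorted partners at the transition state at B3LYP-D3(BJ)/def2-SVP in the gas phase. For the whole step the calculation has a reaction energy that comes to -57.6 kcal/mol between the separate, relaxed molecules of the two sides, in free energy (low modes after Grimme, 1 M) at ωB97M-V/def2-TZVP//B3LYP-D3(BJ)/def2-SVP in the gas phase.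

That leaves the height of the path. With the saddle point and the minima on both sides kept as optimised at B3LYP-D3(BJ)/def2-SVP, the barrier in free energy (low modes after Grimme, 1 M) above the separated molecules in the gas phase comes to 9.8 kcal/mol at B3LYP-D3(BJ)/def2-SVP, 16.6 kcal/mol at B3LYP/6-31G(d), 8.9 kcal/mol at B3LYP-D3(BJ)/6-31G(d), 10.8 kcal/mol at ωB97X-D/def2-SVP and 11.9 kcal/mol at ωB97M-V/def2-TZVP. The blind forecast of 24.0 kcal/mol for the barrier in free energy (low modes after Grimme, 1 M) above the separated molecules at ωB97M-V/def2-TZVP//B3LYP-D3(BJ)/def2-SVP in the gas phase proved 12.1 kcal/mol too high.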